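Let us start with what you can read off the drawings. The first molecule, `C[C:8]#[N+:6][CH2-:4]`, is a chain of three reacting atoms: the methylene carbon C4 carries the formal negative charge, N6 next to it carries the formal positive charge, and C8 at the other end bears a methyl group. The second molecule, `C[C:2]#[C:5]Br`, is an alkyne. Which groups sit on its two carbons? C2 bears a methyl group and C5 bears the bromine atom.

Now look at the product, `C[C:8]1=[N:6][CH2:4][C:2](C)=[C:5]1Br`. It is a five-membered ring. Two bonds are new: C8-C5 forms, and C4-C2 forms. That places the bromine-bearing carbon next to the methyl-bearing C8, and the methyl-bearing C2 next to the methylene group. The triple bond C5-C2 of the alkyne is drawn as a double bond in the ring, and so is the triple bond C8-N6 of the first molecule.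

What do you want to know next? How high is the saddle point between the two sides, and how does the answer depend on the level that is asked? Here you need one thing clear. The saddle point and the minima on both sides were optimised at B3LYP-D3(BJ)/def2-SVP, and every other level is a single point on those geometries. A word on conventions: energies are given in electronic energy at B3LYP-D3(BJ)/def2-SVP in the gas phase, unless something else is named, and a barrier is counted from the separated molecules.

At the geometry's own level the step has a 6.1 kcal/mol barrier in electronic energy above the separated molecules at B3LYP-D3(BJ)/def2-SVP in the gas phase. The ring closure comes with a reaction energy in electronic energy between the separate, relaxed molecules of the two sides at B3LYP-D3(BJ)/def2-SVP in the gas phase that comes to -99.3 kcal/mol.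

What does the dispersion term contribute? Take it away, and you find a 12.4 kcal/mol barrier in electronic energy above the separated molecules at B3LYP/def2-SVP//B3LYP-D3(BJ)/def2-SVP in the gas phase. Put as a shift, at B3LYP-D3(BJ)/def2-SVP, in electronic energy, the D3(BJ) dispersion term lowers the barrier, counted from the separated molecules, by 6.4 kcal/mol.

Next, keep the dispersion term and exchange the basis set. The calculation then yields a 4.6 kcal/mol barrier in electronic energy above the separated molecules at B3LYP-D3(BJ)/6-31G(d)//B3LYP-D3(BJ)/def2-SVP in the gas phase. As for the direction, in electronic energy in the gas phase, the change from B3LYP-D3(BJ)/def2-SVP to B3LYP-D3(BJ)/6-31G(d)//B3LYP-D3(BJ)/def2-SVP lowers the barrier, counted from the separated molecules, by 1.5 kcal/mol. For the two sides you get a reaction energy in electronic energy between the separate, relaxed molecules of the two sides at B3LYP-D3(BJ)/6-31G(d)//B3LYP-D3(BJ)/def2-SVP in the gas phase that comes to -104.2 kcal/mol.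

Three levels remain, and you take them one name at a time. The next one gives a 9.3 kcal/mol barrier in electronic energy above the separated molecules at M06-2X/def2-TZVP//B3LYP-D3(BJ)/def2-SVP in the gas phase. Against the geometry's own level, in electronic energy in the gas phase, the change from B3LYP-D3(BJ)/def2-SVP to M06-2X/def2-TZVP//B3LYP-D3(BJ)/def2-SVP raises the barrier, counted from the separated molecules, by 3.2 kcal/mol. Its companion number is a reaction energy in electronic energy between the separate, relaxed molecules of the two sides at M06-2X/def2-TZVP//B3LYP-D3(BJ)/def2-SVP in the gas phase that comes to -97.9 kcal/mol.

And the pair that is left? One of them has a 10.4 kcal/mol barrier in electronic energy above the separated molecules at ωB97X-D/def2-TZVP//B3LYP-D3(BJ)/def2-SVP in the gas phase, and in electronic energy in the gas phase, the change from B3LYP-D3(BJ)/def2-SVP to ωB97X-D/def2-TZVP//B3LYP-D3(BJ)/def2-SVP raises the barrier, counted from the separated molecules, by 4.3 kcal/mol. The other has a 9.1 kcal/mol barrier in electronic energy above the separated molecules at ωB97M-V/def2-TZVP//B3LYP-D3(BJ)/def2-SVP in the gas phase, and in electronic energy in the gas phase, the change from B3LYP-D3(BJ)/def2-SVP to ωB97M-V/def2-TZVP//B3LYP-D3(BJ)/def2-SVP raises the barrier, counted from the separated molecules, by 3.0 kcal/mol.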